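`Cl/[CH:2]=[CH:8]/[CH:1]=[CH2:6].N#C/[CH:7]=[CH:3]/C#N`

On seeing the two structures, the forecaster thought of a cycloaddition between a four-carbon diene and an alkene. It reasoned that the two new sigma bonds would close in a single passage through a six-membered ring of reacting atoms. The forecaster judged the alkene with its two cyano groups to be the electron-poor component, and it reasoned that the leading interaction should run from the occupied pi orbital of the diene to the empty one of the alkene. The chlorine was thought to do hardly more than polarise the diene a little.

For the geometry, the forecaster argued from the place of the chlorine. It reasoned that the chlorine-bearing terminus C2 should carry the smaller share of the diene's highest occupied orbital, and that the unsubstituted terminus C6 should carry the larger one. The forecaster assumed that the alkene, alike at both ends, would add no bias of its own. C6-C7 was therefore expected to be the shorter of the two contacts and C2-C3 the longer one at the saddle point. The forecaster thought that the meeting of the chlorine with the cyano-bearing carbon C3 would push in the same direction.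

For the barrier, the forecaster pictured an electronic climb kept down by the cyano groups. On top of it the forecaster expected a penalty in free energy for bringing two molecules into one, and it expected a further small cost for turning the diene into the shape that can close the ring. As both contacts were expected to stand well beyond the length of a finished carbon-carbon single bond, with the pi system only partly reorganised, the forecaster concluded that the transition state would be early.

Now to the calculation. The drawn structures fix the bookkeeping: partner A is `[CH2:6]=[CH:1]/[CH:8]=[CH:2]/Cl`, which bears C1, C2, C6 and C8, and partner B is `N#C/[CH:7]=[CH:3]/C#N`, which bears C3 and C7. In the product `N#C[C@H:3]1[C@H:2](Cl)[CH:8]=[CH:1][CH2:6][C@@H:7]1C#N` the bonds C6-C7 and C2-C3 are new bonds, and a cyclohexene ring results. The optimised saddle point has C6-C7 measuring 2.15 Å at the transition state. On this contact, the forecast of 2.15 Å for C6-C7 was exactly right, which counts as a hit. The other contact appears as C2-C3 measuring 2.34 Å. The forecast of 2.35 Å for C2-C3 was 0.01 Å too long, which counts as a hit. At the far end of the path the computed structure shows C6-C7 measuring 1.55 Å at the product end of the path and C2-C3 measuring 1.55 Å.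

The orbital energies speak to the direction of the interaction: the gap from the HOMO of partner B to the LUMO of partner A at B3LYP-D3(BJ)/def2-SVP, 7.3 eV, is larger than the gap from the HOMO of partner A to the LUMO of partner B at B3LYP-D3(BJ)/def2-SVP, 3.2 eV. Before any bond order or charge is quoted, a convention is needed: by bond order is meant the Wiberg bond order in the IAO basis, by charge the IAO charge, at B3LYP-D3(BJ)/def2-SVP. In terms of charge flow, partner A has given up 0.18 e of charge at the transition state.

The height of the saddle point also needs a convention: energies are given in free energy (harmonic, 1 atm) at M06-2X/def2-TZVP//B3LYP-D3(BJ)/def2-SVP in the gas phase, unless something else is named, and a barrier is counted from the separated molecules. A decomposition of the electronic climb is available, in which the 19.6 kcal/mol of electronic energy to distort partner A, the 11.0 kcal/mol of electronic energy to distort partner B and the electronic interaction energy of -19.6 kcal/mol between them add up to the barrier of 11.0 kcal/mol in electronic energy above the separated molecules at B3LYP-D3(BJ)/def2-SVP in the gas phase. The dependence on the functional can be read from one set of single points: on the geometries optimised at B3LYP-D3(BJ)/def2-SVP, the saddle point's and those of the minima on both sides, the barrier in free energy (harmonic, 1 atm) above the separated molecules in the gas phase comes to 25.5 kcal/mol at B3LYP-D3(BJ)/def2-SVP, 28.2 kcal/mol at M06-2X/6-311+G(d,p), 25.9 kcal/mol at PBE0-D3(BJ)/def2-TZVP, 31.4 kcal/mol at ωB97M-V/def2-TZVP and 30.5 kcal/mol at M06-2X/def2-TZVP. As to continuum media, going from the gas phase to the SMD (solvation model based on density) continuum model of acetonitrile at B3LYP-D3(BJ)/def2-SVP, in electronic energy, moves the barrier, counted from the separated molecules, by 0.9 kcal/mol, which counts as about the same. The product side is described by a reaction energy of -24.3 kcal/mol in free energy (harmonic, 1 atm) between the separate, relaxed molecules of the two sides at M06-2X/def2-TZVP//B3LYP-D3(BJ)/def2-SVP in the gas phase. The reference value for the climb is a 30.5 kcal/mol barrier in free energy (harmonic, 1 atm) above the separated molecules at M06-2X/def2-TZVP//B3LYP-D3(BJ)/def2-SVP in the gas phase. Against this number, the blind forecast of 27.0 kcal/mol for the barrier in free energy (harmonic, 1 atm) above the separated molecules at M06-2X/def2-TZVP//B3LYP-D3(BJ)/def2-SVP in the gas phase was 3.5 kcal/mol too low.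

What remains is the position of the saddle point along the path. For the bond at the unsubstituted terminus, C6-C7 has covered 41% of the way to its product bond order at the transition state. For the bond at the chlorine-bearing carbon, C2-C3 has covered 31% of the way to its product bond order. In the mean, the two forming bonds have made 36% of their change in bond order on average. Concerning the look of the transition state, the blind forecast that the transition state would be early holds: this is an early transition state.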